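`[H]/N=C(\N)[N:7](C)[O:2][CH2:3]C`

C3-N7 and C3-O2 are the two bonds to look at in this reaction: `[H]/N=C(\N)[N:7](C)[O:2][CH2:3]C>>[H]/N=C(\N)[N+:7](C)([O-:2])[CH2:3]C`. What changes in this step is this: a carbon-nitrogen bond forms and a carbon-oxygen bond breaks; the class of this step holds steps that start from one molecule, taken from two public data sets and computed anew, that share one pattern of such changes with it. For the class it counts which bonds change and which of them share an atom, nothing else in the molecule; no member has more than 10 non-hydrogen atoms.

What are you looking at on the left? It is a neutral molecule with one central carbon that carries three nitrogens: an imine nitrogen with its hydrogen, an amino group, and N7. Now take N7. It bears that central carbon, a methyl group and O2, three neighbours in all, and it has no formal charge. What does O2 bear? Beside N7 it has one further neighbour, C3. And C3? It is the methylene end of an ethyl group, with O2 on one side and a methyl carbon on the other. Where do the two changes meet? They meet at C3, the atom common to both bonds, and the reacting atoms form a chain: N7, O2, C3. In the same step the C3-O2 bond breaks and the C3-N7 bond forms. What is new on the right? N7 bears the ethyl group as a fourth neighbour and has a formal positive charge, while O2 has N7 as its one neighbour and a formal negative charge.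

Both barriers count from the minimum at the reactant end of the path, at B3LYP-D3(BJ)/def2-SVP in the gas phase, with geometries and harmonic frequencies of that level; in this class one molecule passes through the saddle point. To the electronic barrier is added the change in zero-point energy, the energy that a molecule's vibrations keep even at absolute zero. For this step the calculation gives 68.9 kcal/mol in electronic energy and 67.1 kcal/mol with zero-point energy: its correction is -1.8 kcal/mol. 111 of this class's steps give a median correction of -1.9 kcal/mol; their middle four fifths span -2.2 kcal/mol to -1.4 kcal/mol; the step told here lies inside that range. For a further step of the class: its electronic barrier less 1.9 kcal/mol, margin 0.5 kcal/mol: enough in at least four of five counted steps. For this step the median correction gives 67.0 kcal/mol, the computed barrier 67.1 kcal/mol: a gap of 0.1 kcal/mol, inside the margin.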